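Each molecule on the left is a ketene: a carbonyl carbon with its oxygen, doubly bonded to a methylene end that carries two hydrogens. The reaction as drawn is `O=[C:8]=[CH2:3].O=[C:1]=[CH2:4]>>O=[C:8]1[CH2:3][C:1](=O)[CH2:4]1`.

The step drawn here, read from left to right, is a [2+2] cycloaddition of two ketenes to a cyclobutane-1,3-dione.

Which atoms react in each ketene? In one, C8 is the carbonyl carbon and C3 the methylene end. In the other, C1 is the carbonyl carbon and C4 the methylene end.

Which new bonds join the two molecules? C3-C1 forms between the methylene end of one ketene and the carbonyl carbon of the other. C8-C4 forms between the remaining pair.

What becomes of the carbon-carbon double bonds? C3-C8 drops to a single bond, and C4-C1 drops to a single bond.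

What is drawn on the right? A four-membered ring runs C8, C3, C1, C4, with each carbonyl carbon bonded to both methylene carbons.

The structures are the gas-phase ones throughout, and a solvent model is laid on them in single-point calculations; a barrier is counted from the separated molecules; the level is B3LYP-D3(BJ)/def2-SVP throughout, and the kind of energy is electronic.

For this step the calculation gives a barrier of 18.9 kcal/mol in the gas phase and of 13.8 kcal/mol in a conductor-like polarizable continuum model of acetonitrile: a change of -5.1 kcal/mol.

Among the steps counted for the class, 45 in all, the shift of the barrier has -4.7 kcal/mol as its median and -6.5 kcal/mol to -3.3 kcal/mol as the span of eight in ten; this step, itself counted, lies within that span.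

Turning to a further step of this class, the barrier in the conductor-like model of acetonitrile is estimated as the one in the gas phase less 4.7 kcal/mol, in most cases within 1.8 kcal/mol, the span's greatest distance from the median; the margin tells how well the one medium's barrier can stand in for the other's, nothing on the continuum model's accuracy.

For the step at hand, 18.9 kcal/mol less 4.7 kcal/mol gives 14.2 kcal/mol, while the conductor-like model of acetonitrile gives 13.8 kcal/mol, so that 0.4 kcal/mol lies between the two, inside the margin; with nothing taken off the gap would be 5.1 kcal/mol.

How often such an estimate holds was counted on some computed cases of the class; for further cases it may hold less often.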